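`C[N-:8][N+:9]#[C:7]C(F)(F)F.CO[C:1](C)=[CH2:2]`

Bonds to make: C7-C1 and N8-C2. Multiple bonds that give up order: C7-N9 and C1-C2. All of them are in this reaction: `C[N-:8][N+:9]#[C:7]C(F)(F)F.CO[C:1](C)=[CH2:2]>>CO[C@@:1]1(C)[C:7](C(F)(F)F)=[N:9][N:8](C)[CH2:2]1`. As drawn, from left to right, this step is a 1,3-dipolar cycloaddition of a nitrile imine to an alkene.

Start with the nitrile imine, `C[N-:8][N+:9]#[C:7]C(F)(F)F`. Its reacting atoms are C7, N9 and N8, bonded in that sequence. C7 carries the trifluoromethyl group and is triple-bonded to N9. N9 has those two neighbours and nothing else, and it bears the formal positive charge. N8 carries a methyl group and bears the formal negative charge. The two ends of this three-atom unit are C7 and N8, and those are the atoms that take on new partners.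

The alkene is `[CH2:2]=[C:1](C)OC`. Its double bond joins C1 and C2. C1 carries a methoxy group and a methyl group, while C2 is a plain methylene end with two hydrogens.

The pairing as drawn: C7, with its trifluoromethyl group, bonds to C1, the carbon with the methoxy and methyl groups. N8, with its methyl group, bonds to C2, the methylene end. C1-C2 drops to a single bond. C7-N9 is drawn triple on the left and double on the right. Nothing breaks outright: every atom of both molecules ends up in one product, `CO[C@]1(C)CN(C)N=C1C(F)(F)F`.

What is new in it is a five-membered ring holding C1, C2, N8, N9 and C7, with both formal charges gone. C1 now has four single bonds, and the drawing fixes its configuration. C7 keeps the trifluoromethyl group and stays doubly bonded to N9 inside the ring.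

B3LYP-D3(BJ)/def2-SVP, gas phase, for energies, geometries and harmonic frequencies alike; in this class two molecules meet at the saddle point, and both barriers count from the separated molecules. Vibrations keep half a quantum each even at absolute zero: the zero-point energy; its change on the way to the saddle point goes into the barrier. A correction of +0.7 kcal/mol leads from 7.1 kcal/mol in electronic energy to 7.8 kcal/mol with zero-point energy. Over 176 counted reactions of the class: a median of +1.4 kcal/mol, +0.8 kcal/mol to +1.6 kcal/mol for four in five. A margin of 0.6 kcal/mol around the electronic barrier plus 1.4 kcal/mol took in at least four in five of these reactions: keep it for a further reaction. For this reaction the sum is 8.5 kcal/mol, the computed barrier 7.8 kcal/mol: a gap of 0.7 kcal/mol, outside the margin.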